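`C[CH:1]1[CH2:2][CH2:3][C:8]2(N)[NH:7][C:5]21C`

This case turns on a ring of six atoms: at the transition state the reacting atoms C2, C3, C8, N7, C5 and C1 form that ring, taken here in their order around it, and every bond change of the step lies on its perimeter. The reaction as drawn is `C[CH:1]1[CH2:2][CH2:3][C:8]2(N)[NH:7][C:5]21C>>C[CH:1]=[CH2:2].[H]/[N:7]=[C:5](/C)[C:8](N)=[CH2:3]`.

The reactant contains a five-membered carbocycle made of C1, C2, C3, C8 and C5. A three-membered ring is fused to it at C8 and C5, and N7 closes that small ring. C1 and C5 each bear a methyl group, C8 bears an amino group, and N7 bears one hydrogen. Read from the drawings, three bonds break: C3-C2, C5-C1 and C8-N7. Three others rise to a double bond: C1-C2, C5-N7 and C8-C3. Around the ring of six atoms, the two sets alternate. The reactant therefore comes apart into two molecules. One, `[CH2:2]=[CH:1]C`, holds C1 and C2 along with the methyl group of C1. The other, `[H]/[N:7]=[C:5](/C)[C:8](=[CH2:3])N`, holds a chain of C3, C8, C5 and N7, with the amino group on C8 and the methyl group on C5. The atoms C5 and C8 remain joined throughout.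

Three questions stay open. Where along the path does the transition state lie? How high is the barrier? And do the three breaking bonds change together or one after the other?

As to conventions, the charges are IAO charges and the bond orders are of Wiberg's kind, in the IAO basis. In addition, unless something else is named, an energy here is an electronic energy at B3LYP-D3(BJ)/def2-SVP in the gas phase, and a barrier is counted from the minimum at the reactant end of the path.

The three breaking bonds are the ones to watch, and a point near the start of the stretch shows where their atoms stand: at 1% of the stretch of the path in which the bonds change the electronic energy at B3LYP-D3(BJ)/def2-SVP in the gas phase is 17.0 kcal/mol above the minimum at the reactant end of the path, with C3-C2 at 1.54 Å (bond order 1.00), C5-C1 at 1.56 Å (0.95), C8-N7 at 1.71 Å (0.81).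

Next in view is the saddle point of the profile, and its position is the matter to settle. The transition state comes at 73% of the stretch of the path in which the bonds change. Judged by how far the bond changes have come, the transition state is late.

Its height is the second matter. The calculation assigns the step a barrier of 76.1 kcal/mol in electronic energy above the minimum at the reactant end of the path at B3LYP-D3(BJ)/def2-SVP in the gas phase. Beside it stands a barrier of 87.0 kcal/mol in electronic energy above the minimum at the reactant end of the path at ωB97M-V/def2-TZVP//B3LYP-D3(BJ)/def2-SVP in the gas phase.

The remaining question concerns the sequence of the three breaking bonds, and the comparison runs between the carbon-nitrogen bond and the two carbon-carbon bonds. Along the path C8-N7 changes before C3-C2, and along the path C8-N7 changes before C5-C1. Each of the three bonds also has its own mark on the stretch: C8-N7 reaches half of its change at 39% of the stretch of the path in which the bonds change, C5-C1 reaches half of its change at 70% of that stretch, and C3-C2 reaches half of its change at 73% of that stretch.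

How does C8-N7 stand against the two carbon-carbon bonds at the saddle point itself? At the transition state, C8-N7 is further along than C5-C1, and at the transition state, C3-C2 is less advanced than C8-N7.

Beyond the saddle point, the three breaking bonds come into view once more: at 75% of the stretch of the path in which the bonds change the electronic energy at B3LYP-D3(BJ)/def2-SVP in the gas phase is 76.0 kcal/mol above the minimum at the reactant end of the path, with C3-C2 at 2.04 Å (bond order 0.47), C5-C1 at 2.14 Å (0.39), C8-N7 at 2.37 Å (0.15).

The point at 75% of that stretch is not the path's end: its energy stands 53.5 kcal/mol above the minimum at the product end of the path. The step as a whole has a reaction energy in electronic energy between the minima at the two ends of the path at B3LYP-D3(BJ)/def2-SVP in the gas phase that comes to 22.5 kcal/mol.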